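`C[Si](C)(C)/[CH:1]=[CH:9]/[CH2:5][Si:6](F)(F)F`

Si6-C1 has to be made and Si6-C5 has to be broken in `C[Si](C)(C)/[CH:1]=[CH:9]/[CH2:5][Si:6](F)(F)F>>C[Si](C)(C)[C@H:1]([CH:9]=[CH2:5])[Si:6](F)(F)F`. As drawn, from left to right, this step is a 1,3-silyl shift of an allylsilane.

Read the two sides atom by atom. In the reactant, the silicon atom Si6 with its three fluorines is bonded to C5, a methylene carbon. C5 is joined to C9, and C9 is joined by a double bond to C1, which bears the trimethylsilyl group and one hydrogen. In the product, Si6 is bonded to C1, so C1 carries two silicon groups, one hydrogen and C9. The double bond has changed place as drawn: C5-C9 rises to a double bond and C9-C1 drops to a single bond. C5 ends as a terminal methylene carbon. The trimethylsilyl group stays on C1 on both sides, and the three fluorines stay on Si6.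

The path needs two conventions. Energies are given in electronic energy at B3LYP-D3(BJ)/def2-SVP in the gas phase, unless something else is named, and a barrier is counted from the minimum at the reactant end of the path. Further, by bond order is meant the Wiberg bond order in the IAO basis, by charge the IAO charge.

Now the path, from the reactant end. On the way up, the atoms to watch are Si6, C5 and C1. Where do Si6-C1 and Si6-C5 stand on the climb, and at what energy? At 25% of the stretch of the path in which the bonds change the electronic energy at B3LYP-D3(BJ)/def2-SVP in the gas phase is 33.1 kcal/mol above the minimum at the reactant end of the path, with Si6-C1 at 2.46 Å (bond order 0.15), Si6-C5 at 1.92 Å (0.67).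

C9 stands between C1 and C5, and Si6 has to pass from one end of that three-carbon unit to the other. Where does the transition state lie? The transition state lies at 49% of the stretch of the path in which the bonds change.

How high is that saddle point? The climb comes out as a 42.0 kcal/mol barrier in electronic energy above the minimum at the reactant end of the path at B3LYP-D3(BJ)/def2-SVP in the gas phase. Beside it stands a 43.1 kcal/mol barrier in electronic energy above the minimum at the reactant end of the path at ωB97M-V/def2-TZVP//B3LYP-D3(BJ)/def2-SVP in the gas phase.

How much of the bond change between Si6 and the two carbons C1 and C5 has taken place at the saddle point? The two forming and breaking bonds have made 48% of their change in bond order at the transition state, on average: by that measure (under 40% early, over 60% late) it is central; where it lies on the way, in per cent of the stretch, is another measure. Along the path the bonds change in one stage.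

Beyond the saddle point, the atoms to watch are again Si6, C5 and C1. Where do the two bonds at Si6 stand toward the close of the stretch? At 98% of the stretch of the path in which the bonds change the electronic energy at B3LYP-D3(BJ)/def2-SVP in the gas phase is 15.8 kcal/mol above the minimum at the reactant end of the path, with Si6-C1 at 1.87 Å (bond order 0.80), Si6-C5 at 2.76 Å (0.06). At 98% of that stretch the path is not yet at its end: the energy there lies 20.0 kcal/mol above the minimum at the product end of the path. For the whole step the calculation finds a reaction energy in electronic energy between the minima at the two ends of the path at B3LYP-D3(BJ)/def2-SVP in the gas phase that comes to -4.2 kcal/mol.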